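`N#C[C:1]1=[C:4](C#N)[C@@:9]2(C3CC3)[CH:6]=[CH:10][C@@H:11]1[CH2:3][CH2:2]2`

How far does the barrier of this step differ from one level of theory to another?

Start with the two bonds that have to break, C9-C2 and C11-C3, in the step as drawn: `N#C[C:1]1=[C:4](C#N)[C@@:9]2(C3CC3)[CH:6]=[CH:10][C@@H:11]1[CH2:3][CH2:2]2>>N#C[c:1]1[c:4](C#N)[c:9](C2CC2)[cH:6][cH:10][cH:11]1.[CH2:3]=[CH2:2]`. The drawing shows no new bond between atoms that were apart. C2 and C3 are the two methylene carbons that bridge C9 and C11. That bridge leaves as ethylene, and C3-C2 rises to a double bond. The ring of six carbons left behind, C1, C4, C9, C6, C10 and C11, becomes the benzene ring of the product. It carries the two cyano groups on C1 and C4 and the cyclopropyl group on C9. As drawn, from left to right, this step is a retro-Diels-Alder loss of an alkene from a bicyclooctadiene to an arene.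

The saddle point and the minima on both sides were optimised at B3LYP-D3(BJ)/def2-SVP. Every other level here is a single point on those geometries. What, then, becomes of the barrier when the level changes and the geometries stay as they are? Which way does each level shift it, and by how much? Unless something else is named, an energy here is an electronic energy at B3LYP-D3(BJ)/def2-SVP in the gas phase, and a barrier is counted from the reactant at its lowest located minimum.

Take the levels one functional after another, and within a functional one basis set after another. Begin with the geometry's own functional and a new basis set: in electronic energy in the gas phase, the change from B3LYP-D3(BJ)/def2-SVP to B3LYP-D3(BJ)/def2-TZVP//B3LYP-D3(BJ)/def2-SVP lowers the barrier, counted from the reactant at its lowest located minimum, by 2.5 kcal/mol. Now comes a second functional, with two basis sets, and the first of them gives this shift: in electronic energy in the gas phase, the change from B3LYP-D3(BJ)/def2-SVP to M06-2X/6-31G(d)//B3LYP-D3(BJ)/def2-SVP raises the barrier, counted from the reactant at its lowest located minimum, by 5.4 kcal/mol. With the second basis set, in electronic energy in the gas phase, the change from B3LYP-D3(BJ)/def2-SVP to M06-2X/def2-TZVP//B3LYP-D3(BJ)/def2-SVP raises the barrier, counted from the reactant at its lowest located minimum, by 3.2 kcal/mol. Two levels remain, each with a functional of its own. For the first of them, in electronic energy in the gas phase, the change from B3LYP-D3(BJ)/def2-SVP to PBE0-D3(BJ)/def2-TZVP//B3LYP-D3(BJ)/def2-SVP raises the barrier, counted from the reactant at its lowest located minimum, by 3.9 kcal/mol. For the second, in electronic energy in the gas phase, the change from B3LYP-D3(BJ)/def2-SVP to ωB97M-V/def2-TZVP//B3LYP-D3(BJ)/def2-SVP raises the barrier, counted from the reactant at its lowest located minimum, by 6.5 kcal/mol.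

How high, then, does the saddle point stand at each level? With the saddle point and the minima on both sides kept as optimised at B3LYP-D3(BJ)/def2-SVP, the barrier in electronic energy above the reactant at its lowest located minimum in the gas phase comes to 28.2 kcal/mol at B3LYP-D3(BJ)/def2-SVP, 25.7 kcal/mol at B3LYP-D3(BJ)/def2-TZVP, 33.6 kcal/mol at M06-2X/6-31G(d), 31.4 kcal/mol at M06-2X/def2-TZVP, 32.1 kcal/mol at PBE0-D3(BJ)/def2-TZVP and 34.7 kcal/mol at ωB97M-V/def2-TZVP.

The two ends of the step have an energy gap of their own, taken between the reactant on one side and the arene with ethylene on the other. For the level of the geometry, the calculation arrives at a 0.2 kcal/mol reaction energy in electronic energy between the separate, relaxed molecules of the two sides at B3LYP-D3(BJ)/def2-SVP in the gas phase, and the new basis set brings a -6.1 kcal/mol reaction energy in electronic energy between the separate, relaxed molecules of the two sides at B3LYP-D3(BJ)/def2-TZVP//B3LYP-D3(BJ)/def2-SVP in the gas phase. The second functional, with its two basis sets, comes to a 5.2 kcal/mol reaction energy in electronic energy between the separate, relaxed molecules of the two sides at M06-2X/6-31G(d)//B3LYP-D3(BJ)/def2-SVP in the gas phase and a 0.4 kcal/mol reaction energy in electronic energy between the separate, relaxed molecules of the two sides at M06-2X/def2-TZVP//B3LYP-D3(BJ)/def2-SVP in the gas phase. The remaining two levels bring a 5.4 kcal/mol reaction energy in electronic energy between the separate, relaxed molecules of the two sides at PBE0-D3(BJ)/def2-TZVP//B3LYP-D3(BJ)/def2-SVP in the gas phase and a 3.9 kcal/mol reaction energy in electronic energy between the separate, relaxed molecules of the two sides at ωB97M-V/def2-TZVP//B3LYP-D3(BJ)/def2-SVP in the gas phase.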